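`[CH2:5]=[CH2:8].O[CH:2]([OH:4])[CH3:7]`

Six atoms, C5, H4, O4, C2, C7 and C8, make up the ring at the saddle point in which the bonds of this step change, and the reaction as drawn is `[CH2:5]=[CH2:8].O[CH:2]([OH:4])[CH3:7]>>O[CH:2]=[O:4].[CH3:5][CH2:8][CH3:7]`. A class here gathers steps in which the same bonds change; in this step a carbon-carbon bond forms, a carbon-hydrogen bond forms, a carbon-carbon bond breaks, a hydrogen-oxygen bond breaks, a carbon-oxygen single bond becomes a double bond and a carbon-carbon double bond becomes a single bond; its fellow members are steps that start from two molecules, from a public data set, recomputed here. The sorting looks at the changing bonds and at which of them share an atom, at nothing beyond in the molecules; the members hold up to 10 non-hydrogen atoms.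

One partner is ethylene, whose two methylene carbons, C5 and C8, are joined by a double bond and each bear two hydrogens. The other partner is the hydrate of acetaldehyde, a diol built around C2. That carbon bears one hydrogen, the methyl carbon C7 and two hydroxyl groups, and one of those hydroxyl groups is made up of O4 and H4. On the oxygen side, H4-O4 breaks and C5-H4 forms. On the carbon side, C7-C2 breaks and C8-C7 forms. Within the ethylene unit, C8-C5 drops to a single bond, while C2-O4 rises to a double bond. The products are formic acid and propane. The new chain of propane has C8-C7 as its new bond, with C8 as the methylene carbon in the middle and C5 and C7 as the methyl carbons at its ends. In formic acid, C2 now bears one hydrogen, one hydroxyl group and the double-bonded O4.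

Measured from the separated molecules, the two barriers share one level, B3LYP-D3(BJ)/def2-SVP, which also gave geometries and harmonic frequencies; each gas counts as ideal, 1 atm, 298.15 K; in this class two molecules meet at the saddle point. From electronic to Gibbs free energy a barrier adds three changes: zero-point energy, thermal enthalpy, and entropy times minus the temperature. This step's barrier is 73.1 kcal/mol in electronic energy and 79.5 kcal/mol in free energy: a correction of +6.4 kcal/mol. Two molecules become one unit at the saddle point, so free motion turns into vibration: the entropy term alone comes to +10.2 kcal/mol. In the 67 steps counted for this class the median correction is +9.3 kcal/mol, four in five from +7.6 kcal/mol to +10.8 kcal/mol; this step's correction lies under that range. For a further step of the class: its electronic barrier plus 9.3 kcal/mol, margin 1.7 kcal/mol: enough in at least four of five counted steps. The rule's answer for this step is 82.4 kcal/mol, the calculated barrier 79.5 kcal/mol; they part by 2.9 kcal/mol: outside the margin. On the same geometries the more reliable ωB97M-V/def2-TZVP gives this step an electronic barrier of 84.5 kcal/mol.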